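In `C[SiH:9](C)[O:8]/[CH:2]=[CH:3]\[CH:6]=[N:4]\c1ccoc1>>C[SiH:9](C)[N:4](c1ccoc1)/[CH:6]=[CH:3]\[CH:2]=[O:8]` the bond to be made is N4-Si9 and the bond to be broken is O8-Si9. The step drawn here, read from left to right, is a 1,5-shift of a silyl group from oxygen to nitrogen. The reactant is uncharged, and its reacting atoms form an open chain running O8, C2, C3, C6, N4. Si9 carries two methyl groups and one hydrogen, and its fourth bond goes to O8. O8 is bonded to C2, and the oxygen end of the chain is a silyl enol ether. C2 and C3 are joined by a double bond and each carries one hydrogen, with O8 and C6 cis across that bond as drawn. C3 is joined by a single bond to C6, which also carries one hydrogen. C6 is joined to N4 by a double bond, and the nitrogen end of the chain is an imine. N4 has two neighbours, C6 and a carbon of a furan ring. That ring has five atoms, four carbons and one oxygen, and N4 is attached at a ring carbon one atom removed from the ring oxygen. No bond of the furan ring stands among those that change, and the two methyl groups and the hydrogen stay on Si9 throughout. Along the chain, C2-O8 rises to a double bond, C3-C2 drops to a single bond, C6-C3 rises to a double bond, and N4-C6 drops to a single bond. The product is also uncharged: C2 now bears a carbonyl oxygen and one hydrogen as an aldehyde, C3 and C6 hold the new double bond with N4 and C2 cis across it as drawn, and N4 bears three single bonds, to C6, to the furan ring and to Si9. B3LYP-D3(BJ)/def2-SVP for energies, geometries and harmonic frequencies alike, an ideal gas at 298.15 K and 1 atm; in this class one molecule passes through the saddle point, and barriers count from the reactant at its lowest located minimum. Added here are the changes in zero-point energy and thermal enthalpy and the entropy term, which is minus the temperature times the change in entropy. This reaction's barrier: 6.8 kcal/mol in electronic energy, 8.8 kcal/mol in free energy; the correction is +2.0 kcal/mol. The entropy term alone comes to +2.4 kcal/mol: a single molecule keeps its translation and nearly all its rotation on the way to the saddle point. Four in five of 46 counted reactions of the class show a correction from +1.7 kcal/mol to +3.6 kcal/mol, median +2.3 kcal/mol; here it lies inside that range. Among these reactions a correction of +2.3 kcal/mol brought the electronic barrier to the one in free energy, within a margin of 1.3 kcal/mol, in at least four cases in five. This reaction's own sum, 9.1 kcal/mol, misses the computed 8.8 kcal/mol by 0.3 kcal/mol: inside the margin.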